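An aldehyde group with a chain ending in a primary amide on one side, a carbon bearing a hydroxyl group on the other: that is what sits at the reacting atoms in `NC(=O)CC[CH:6]=[O:1].O[CH3:4]>>NC(=O)CC[CH:6]([OH:1])[CH2:4]O`. A class means here the same pattern of bonds that form, break or change their order, between the same elements; its members are steps of two public data sets, computed anew.

The left molecule has both an aldehyde and an amide. C6 is the aldehyde carbon, double-bonded to O1, and it bears one hydrogen and a chain of two methylene groups that ends at the amide carbon. The right molecule is methanol. Its carbon, C4, bears the hydroxyl oxygen, H4 and two further hydrogens. Both molecules are neutral as drawn, and neither contains a ring. H4 is a hydrogen on carbon, and the hydroxyl group of methanol stays whole in this step as drawn.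

Two bonds form and one breaks. C4-H4 breaks. C6-C4 forms, joining the aldehyde carbon to the methanol carbon. O1-H4 forms, so the hydrogen taken from C4 ends up on the aldehyde oxygen. C6-O1 drops to a single bond. All of this belongs to one step. At the saddle point the reacting atoms C6, O1, H4 and C4 form a ring of four atoms.

New in the product are the carbon-carbon link and a hydroxyl group at C6: C6 now bears O1 with the former H4, its own hydrogen, the chain and C4, and C4 bears its hydroxyl group and two hydrogens. The amide group and the two methylene groups stand unchanged on the chain.

The geometries come from B3LYP-D3(BJ)/def2-SVP; the barriers, electronic energies in the gas phase, count from the separated molecules. The barrier of this step: 76.2 kcal/mol at B3LYP/def2-SVP; 72.3 kcal/mol at B3LYP-D3(BJ)/def2-SVP; the move, -3.9 kcal/mol. That move has a median of -4.8 kcal/mol in its class (89 steps computed alike) and runs from -6.6 kcal/mol to -3.8 kcal/mol in eight of ten: this step lies inside that span. The barrier at B3LYP/def2-SVP with the class's median added came within 1.8 kcal/mol of the barrier at B3LYP-D3(BJ)/def2-SVP in eight of ten or more of these steps: allow for as much on a next step of the class. This step's own sum, 71.4 kcal/mol, misses its barrier at B3LYP-D3(BJ)/def2-SVP by 0.9 kcal/mol: within the allowance; with nothing added the two barriers lie 3.9 kcal/mol apart; this step is one of the 89 steps counted.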